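`CN(C)C(=O)[C@H:9]1[CH2:8][C@@H:6]2[CH:2]=[CH:11][C@H:10]1[CH:1]=[CH:7]2`

If you change only the group on C9, what happens to the barrier of this ring cleavage, and to each of the two bonds that must break? Take the dimethylcarbamoyl member as drawn: `CN(C)C(=O)[C@H:9]1[CH2:8][C@@H:6]2[CH:2]=[CH:11][C@H:10]1[CH:1]=[CH:7]2>>CN(C)C(=O)[CH:9]=[CH2:8].[cH:6]1[cH:2][cH:11][cH:10][cH:1][cH:7]1`. The cyanomethyl member starts from `N#CC[C@@H:9]1[CH2:8][C@H:6]2[CH:2]=[CH:11][C@@H:10]1[CH:1]=[CH:7]2`, with its group on C9 as well, and nothing else differs.

Read the structure with me. Which atoms hold the bicycle together? C6 and C10 are the bridgeheads, and three two-carbon bridges join them: C8 and C9, C2 and C11, C1 and C7. C6-C8 and C10-C9 break. The six carbons C6, C2, C11, C10, C1 and C7 leave as benzene, `c1ccccc1`. C9-C8 rises to a double bond, and the bridge leaves as `C=CC(=O)N(C)C` in one member and as `C=CCC#N` in the other.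

Where does the change sit? Directly on a reacting atom: C9 loses a bond, and its neighbour C8 loses the other. That leaves you with three open questions. Does the barrier respond? Do the two breaking bonds respond alike? Does the end of the step move?

Start with the barrier. Unless the sentence names something else, read every energy as electronic energy at ωB97M-V/def2-TZVP on geometries from B3LYP-D3(BJ)/def2-SVP in the gas phase and every barrier as measured from the reactant at its lowest located minimum. Across the pair, from the cyanomethyl member to the dimethylcarbamoyl member the barrier in electronic energy above the reactant at its lowest located minimum at ωB97M-V/def2-TZVP//B3LYP-D3(BJ)/def2-SVP in the gas phase goes down by 4.9 kcal/mol, from 35.6 kcal/mol to 30.7 kcal/mol.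

Now go to the transition state of each member. Throughout, by bond order is meant the Wiberg bond order in the IAO basis, at B3LYP-D3(BJ)/def2-SVP. Which bond do you ask about next? Take the one attached to the atom that carries the group, C10-C9. How far has it come? The share of its change in bond order that C10-C9 has made at the transition state of the cyanomethyl member, 51%, is smaller than that at the transition state of the dimethylcarbamoyl member, 58%. Now move one atom along, to C6-C8, the bond at the neighbour C8. The share of its change in bond order that C6-C8 has made at the transition state of the cyanomethyl member, 47%, is larger than that at the transition state of the dimethylcarbamoyl member, 41%.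

How do the two bonds stand against each other inside each member? At the transition state of the dimethylcarbamoyl member, C6-C8 is less advanced than C10-C9, and at the transition state of the cyanomethyl member, C10-C9 and C6-C8 are about equally far along. And their mean? The mean share of their change in bond order that the two breaking bonds have made at the transition state of the cyanomethyl member, 49%, and that at the transition state of the dimethylcarbamoyl member, 49%, are about the same. How evenly do they change? The synchronicity at the transition state of the cyanomethyl member, 0.96, is larger than that at the transition state of the dimethylcarbamoyl member, 0.82. Where on the path does the saddle point lie? In the calculation, the transition state is central in both members.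

Where does the step end? The reaction energy in electronic energy between the separate, relaxed molecules of the two sides at ωB97M-V/def2-TZVP//B3LYP-D3(BJ)/def2-SVP in the gas phase for the cyanomethyl member, 0.6 kcal/mol, and that for the dimethylcarbamoyl member, -0.3 kcal/mol, are about the same.

One comparison remains for you to weigh against the opening pair of barriers: on the geometries' own level, the barrier in electronic energy above the reactant at its lowest located minimum at B3LYP-D3(BJ)/def2-SVP in the gas phase for the dimethylcarbamoyl member, 23.0 kcal/mol, is lower than that for the cyanomethyl member, 28.6 kcal/mol.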